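The cyclopropyl member: `[CH2:6]=[O+:4][O-:5].C1CC1[CH:9]=[CH2:7]>>C1CC1[C@H:9]1[O:5][O:4][CH2:6][CH2:7]1`. The cyclobutyl member: `[CH2:6]=[O+:4][O-:5].C1CC([CH:9]=[CH2:7])C1>>C1CC([C@@H:9]2[O:5][O:4][CH2:6][CH2:7]2)C1`. Taken from left to right as drawn, each of the two reactions is a 1,3-dipolar cycloaddition of a carbonyl oxide to an alkene.

The cyclopropyl member carries a cyclopropyl group where the cyclobutyl member carries a cyclobutyl group: a ring of three carbons in one, a ring of four in the other. Each left-hand side holds two molecules, the same carbonyl oxide, with C6 double-bonded to O4 and O4 joined to O5, and an alkene with its double bond between C7 and C9. Each right-hand side holds one molecule, a peroxide ring running C9, O5, O4, C6, C7. C6-C7 forms and O5-C9 forms. No bond is lost outright: C6-O4 drops to a single bond, C7-C9 drops to a single bond, and the formal charges on O4 and O5 are gone. The changed group sits on C9 on both sides, directly on an atom whose bonds change.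

The four numbers rest on the structures optimised in the gas phase; right-hand side less left-hand side, taken between the separate, relaxed molecules of the two sides: that is either member's reaction energy; reaction energies are ranked with their signs, the more negative being the lower, and not ranked at 1.0 kcal/mol or less apart; neither the kind of energy nor the level changes: each number is an electronic reaction energy at B3LYP-D3(BJ)/def2-SVP. The reaction energies in the gas phase are -69.2 kcal/mol (the cyclopropyl member) and -70.1 kcal/mol (the cyclobutyl member); the two differ by 0.9 kcal/mol: too close to call. Taken in a conductor-like polarizable continuum model of toluene, the reaction energy is -66.5 kcal/mol in the cyclopropyl member's case and -67.8 kcal/mol in the cyclobutyl member's; the two differ by 1.3 kcal/mol, with the cyclobutyl member the lower. The cyclobutyl member's reaction energy less the cyclopropyl member's equals the energy of an exchange on paper, in which the cyclobutyl member's reaction runs forwards and the cyclopropyl member's backwards. As the medium changes, the cyclopropyl member's reaction energy shifts by +2.7 kcal/mol, the cyclobutyl member's by +2.3 kcal/mol; the difference reads -0.9 kcal/mol in the gas phase and -1.3 kcal/mol in the conductor-like model of toluene and so changes by 0.4 kcal/mol. Within the class (196 counted pairs from 175 reactions), a pair's difference changes by a median of 0.3 kcal/mol, against 2.3 kcal/mol for a reaction energy alone, both as sizes; in eight pairs out of ten the change is 0.6 kcal/mol or less; 136 pairs can be ranked in the gas phase, and in the conductor-like model of toluene the ranking is unchanged in 130, reversed in none and lost, as too close, in 6; this pair is one of the pairs counted for the class. Given a further pair from this class, no correction is applied: the difference in the gas phase is taken over in the conductor-like model of toluene, and eight times out of ten that misses by 0.6 kcal/mol or less; in 130 of the 136 ranked pairs the lower member stays the same; a difference changes by 0.3 kcal/mol in the median, a reaction energy on its own shifts by 2.3 kcal/mol: at least twice as much; whether the continuum model is right in itself, these counts do not say. This pair: a change of 0.4 kcal/mol in the difference, within the 0.6 kcal/mol that covers eight pairs in ten; the call is too close in the gas phase; in the conductor-like model of toluene the lower reaction energy belongs to the cyclobutyl member.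

How often such an estimate holds was counted on some computed cases of the class; for further cases it may hold less often.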